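`C[SiH:7](C)[O:8]/[CH:3]=[CH:1]\[CH:4]=[N:2]\c1ccncc1`

In the starting molecule a dimethylsilyl group sits on oxygen O8, and its silicon Si7 also bears one hydrogen; a pyridine ring, joined through the ring carbon opposite its own nitrogen, sits on the imine nitrogen N2. The reaction as drawn is `C[SiH:7](C)[O:8]/[CH:3]=[CH:1]\[CH:4]=[N:2]\c1ccncc1>>C[SiH:7](C)[N:2](c1ccncc1)/[CH:4]=[CH:1]\[CH:3]=[O:8]`. As drawn, from left to right, this step is a 1,5-shift of a silyl group from oxygen to nitrogen.

The starting molecule is an open chain of the five atoms O8, C3, C1, C4 and N2, with Si7 on one end and the pyridine ring on the other. O8 is singly bonded to Si7 and to C3, which makes this end a silyl enol ether. C3 and C1 share a carbon-carbon double bond, drawn cis, with O8 and C4 on the same side. C4 and N2 share the carbon-nitrogen double bond of the imine, and C1 and C4 are joined by a single bond. Each of the three chain carbons bears one hydrogen, and the chain has no further substituent. Six bonds change. N2-Si7 forms as a new bond, and O8-Si7 breaks. C4-C1 rises to a double bond, and C3-O8 rises to a double bond. N2-C4 drops to a single bond, and C1-C3 drops to a single bond. Si7 keeps its two methyl groups and its hydrogen, and the bonds of the pyridine ring stand outside the list of changes. The product has a new silicon-nitrogen bond at an amine nitrogen N2, which now bears Si7, the pyridine ring and C4, a new cis carbon-carbon double bond, and an aldehyde group at C3, whose oxygen O8 now bears no silicon.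

B3LYP-D3(BJ)/def2-SVP, gas phase, for energies, geometries and harmonic frequencies alike; in this class one molecule passes through the saddle point, and both barriers count from the reactant at its lowest located minimum. The energy that vibrations keep at absolute zero, the zero-point energy, differs between starting point and saddle point: that difference is added. This reaction's barrier: 8.1 kcal/mol in electronic energy, 8.4 kcal/mol with zero-point energy; the correction is +0.3 kcal/mol. Four in five of 46 counted reactions of the class show a correction from +0.3 kcal/mol to +0.9 kcal/mol, median +0.5 kcal/mol. Adding 0.5 kcal/mol to the electronic barrier of each of these reactions gave the one with zero-point energy to within 0.4 kcal/mol in at least four cases in five: the margin to keep. 8.1 kcal/mol plus 0.5 kcal/mol makes 8.6 kcal/mol; computed: 8.4 kcal/mol; the gap, 0.2 kcal/mol, lies inside the margin.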